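`C1CC1/[CH:6]=[CH:2]/[CH:7]=[CH2:8].FC[CH:1]=[O:9]`

A student asks: if I change the group on C6 of the diene, what else moves along with the barrier?

Among the charge on a reacting atom, the reaction energy and the distances at the transition state, which one goes along with the barrier in all five members? Let us work forward from the drawing, one step at a time, and keep the structures in front of us throughout.

Take the cyclopropyl member as the drawing to work from: `C1CC1/[CH:6]=[CH:2]/[CH:7]=[CH2:8].FC[CH:1]=[O:9]>>FC[C@@H:1]1[C@H:6](C2CC2)[CH:2]=[CH:7][CH2:8][O:9]1`. One partner is the diene `[CH2:8]=[CH:7]/[CH:2]=[CH:6]/C1CC1`, the other the aldehyde `[O:9]=[CH:1]CF`. Read the labels along the chain of the diene: C6 is joined to C2, C2 to C7, C7 to C8, and C8 is a plain methylene end. In the aldehyde, C1 carries the fluoromethyl group and is double-bonded to O9.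

Two bonds form, C6-C1 and C8-O9. At the transition state the reacting atoms form a ring of six atoms: C6, C2, C7, C8, O9 and C1. C2-C7 rises to a double bond. C6-C2 drops to a single bond, C7-C8 drops to a single bond, and C1-O9 drops to a single bond. In the drawn product, O9 lies between C8 and C1, the double bond lies between C2 and C7, and C1 and C6 are neighbours in the ring, each bearing a substituent. The same labels and the same two new bonds serve in each of the five members.

Where do the members differ? At one place: the group on C6, a reacting atom itself. The group stands directly on the carbon that becomes bonded to C1, and C8, at the other end of the chain, bears no group in any member. The cyclopropyl member joins a ring of three carbons to C6. The hydrogen member, `[CH2:6]=[CH:2][CH:7]=[CH2:8]`, has a plain methylene end at C6. The 2-thienyl member, `[CH2:8]=[CH:7]/[CH:2]=[CH:6]/c1cccs1`, joins C6 to a carbon of a five-membered ring that holds sulfur. The acetoxy member, `[CH2:8]=[CH:7]/[CH:2]=[CH:6]/OC(C)=O`, joins C6 to oxygen, and the ethylthio member, `[CH2:8]=[CH:7]/[CH:2]=[CH:6]/SCC`, joins C6 to sulfur. Sorted by the atom that the group brings to C6, the five members fall into four kinds: hydrogen; carbon, in cyclopropyl and 2-thienyl; oxygen, in acetoxy; sulfur, in ethylthio.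

How high is the climb for each? Unless the sentence names something else, read every energy as electronic energy at ωB97M-V/def2-TZVP on geometries from B3LYP-D3(BJ)/def2-SVP in the gas phase and every barrier as measured from the separated molecules. Put in order, in rising order of the barrier in electronic energy above the separated molecules at ωB97M-V/def2-TZVP//B3LYP-D3(BJ)/def2-SVP in the gas phase: the hydrogen member, 22.3 kcal/mol; the cyclopropyl member, 23.4 kcal/mol, and the acetoxy member, 23.5 kcal/mol, about the same; the 2-thienyl member, 24.8 kcal/mol, and the ethylthio member, 25.3 kcal/mol, about the same. The whole series covers a range of 3.0 kcal/mol between the lowest and the highest value of the barrier in electronic energy above the separated molecules at ωB97M-V/def2-TZVP//B3LYP-D3(BJ)/def2-SVP in the gas phase in the series.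

Keep that order in view from here on. Each new quantity gets the same test, carried out pair by pair across the members, and three quantities get it here: a charge, a reaction energy and a distance. By bond order is meant the Wiberg bond order in the IAO basis, by charge the IAO charge, at B3LYP-D3(BJ)/def2-SVP.

Which charge does C6 carry at the saddle point? The calculation has -0.13 e on C6 at the transition state of the cyclopropyl member, -0.29 e on C6 at the transition state of the hydrogen member and -0.15 e on C6 at the transition state of the 2-thienyl member. With oxygen or sulfur joined to C6, the values are 0.03 e on C6 at the transition state of the acetoxy member and -0.25 e on C6 at the transition state of the ethylthio member. Does the charge on C6 go along with the barrier here?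

Among the five members, in four of the seven pairs that differ in both, the lower barrier in electronic energy above the separated molecules at ωB97M-V/def2-TZVP//B3LYP-D3(BJ)/def2-SVP in the gas phase goes with the more negative charge on C6 at the transition state, in the other three with the more positive: the two do not go one way together; in one further pair the barrier differs though that charge does not.

Now the reaction energies. The product `FC[C@H]1OCC=C[C@H]1C1CC1` comes with a reaction energy of -28.1 kcal/mol in electronic energy between the separate, relaxed molecules of the two sides at ωB97M-V/def2-TZVP//B3LYP-D3(BJ)/def2-SVP in the gas phase for the cyclopropyl member. The product `FC[C@@H]1CC=CCO1` stands at a reaction energy of -29.8 kcal/mol in electronic energy between the separate, relaxed molecules of the two sides at ωB97M-V/def2-TZVP//B3LYP-D3(BJ)/def2-SVP in the gas phase for the hydrogen member. For `FC[C@@H]1OCC=C[C@@H]1c1cccs1` the calculation arrives at a reaction energy of -26.9 kcal/mol in electronic energy between the separate, relaxed molecules of the two sides at ωB97M-V/def2-TZVP//B3LYP-D3(BJ)/def2-SVP in the gas phase for the 2-thienyl member. The ring `CC(=O)O[C@@H]1C=CCO[C@@H]1CF` carries a reaction energy of -29.5 kcal/mol in electronic energy between the separate, relaxed molecules of the two sides at ωB97M-V/def2-TZVP//B3LYP-D3(BJ)/def2-SVP in the gas phase for the acetoxy member. With `CCS[C@@H]1C=CCO[C@@H]1CF` comes a reaction energy of -27.9 kcal/mol in electronic energy between the separate, relaxed molecules of the two sides at ωB97M-V/def2-TZVP//B3LYP-D3(BJ)/def2-SVP in the gas phase for the ethylthio member. Does the reaction energy go along with the barrier here?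

Among the five members, in every pair that differs in both, the lower barrier in electronic energy above the separated molecules at ωB97M-V/def2-TZVP//B3LYP-D3(BJ)/def2-SVP in the gas phase goes with the lower reaction energy between the separate, relaxed molecules of the two sides; in two further pairs the barrier differs though the reaction energy does not.

Now to the transition state itself. The transition state is central in all five members. How long is the new bond C6-C1 there? The optimised structures have C6-C1 measuring 2.06 Å at the transition state of the cyclopropyl member, C6-C1 measuring 2.03 Å at the transition state of the hydrogen member and C6-C1 measuring 2.10 Å at the transition state of the acetoxy member. One further structure has C6-C1 measuring 2.07 Å at the transition state of the ethylthio member, and at the transition state of the ethylthio member, C6-C1 and C8-O9 are about equally far along. The remaining one has C6-C1 measuring 2.10 Å at the transition state of the 2-thienyl member, and at the transition state of the 2-thienyl member, C8-O9 and C6-C1 are about equally far along.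

And what of C8-O9, the new bond at the unsubstituted end of the chain? In rising order of the length of C8-O9 at the transition state: the 2-thienyl member, 1.91 Å, and the ethylthio member, 1.93 Å, about the same; the acetoxy member, 1.97 Å, and the cyclopropyl member, 1.99 Å, about the same; the hydrogen member, 2.06 Å. Does the C8-O9 distance go along with the barrier?

Among the five members, in every pair that differs in both, the lower barrier in electronic energy above the separated molecules at ωB97M-V/def2-TZVP//B3LYP-D3(BJ)/def2-SVP in the gas phase goes with the longer C8-O9 distance at the transition state.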